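In `c1(-n2nc3[c:1](nnc(-c4c(C#N)c(-c5ccccc5)n(n4)-c4ccccc4)c3c2)[O-:4])ccccc1.C[CH2:7][Br:9]>>N#Cc1c(-c2ccccc2)n(nc1-c1nn[c:1]([O:4][CH2:7]C)c2nn(-c3ccccc3)cc21)-c1ccccc1.[Br-:9]`, O4 bears the formal negative charge on the left and sits on C1. C1 has a ring nitrogen on one side and a ring-fusion carbon on the other. The fused core consists of a six-membered ring with two adjacent nitrogens and a five-membered ring with a phenyl group on nitrogen. A second five-membered ring, with a cyano group and two phenyl groups, hangs on that core. C7 is a methylene carbon between a methyl group and Br9.

O4-C7 forms and C7-Br9 breaks; Br9 appears among the products as bromide. The change drawn is a substitution of halide by an aryloxide.

How high is the barrier of this step? Which number does that question get once the kind of energy changes, and once the zero changes?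

Here, values are gas-phase electronic energy, measured from the separated molecules, where nothing else is named. Both energies and geometries are those of OrbMol v2, a neural network potential. The step has a 5.6 kcal/mol barrier above the isolated molecules, in electronic energy. The barrier comes from one initial conformer.

What does the next kind of energy on offer do to this number? The treatment of low modes after Grimme gives each vibration an entropy between that of a harmonic oscillator and that of a free rotor, closer to the rotor the softer the vibration, while zero-point energy and enthalpy stay harmonic. The same saddle point then shows a 19.4 kcal/mol barrier above the separate molecules, in free energy (low modes after Grimme, at 298 K and 1 atm). Put as a shift, the barrier counted from the separate molecules climbs by 13.8 kcal/mol when free energy takes the place of electronic energy.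

Which zero stands under these numbers? The substrate and the bromoethane are two partners, and a barrier for two partners has two possible zeros. The second zero gives an 18.0 kcal/mol barrier above the partners' complex, in electronic energy. Put as a gap, the electronic barrier is 12.4 kcal/mol higher from the complex of the two partners than from the separate molecules. With free energy in its place, the step shows an 18.9 kcal/mol barrier above the partners' complex, in free energy. The potential imitates ωB97M-V/def2-TZVPD.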